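What happens to the atoms in this step, and how high is its barrier?

Start with what sits on the reacting atoms in the drawing, `C[CH:2]([NH:3]C=O)[CH3:6]>>C[C-:2]=[NH+:3]C=O.[CH4:6]`. C2 is the central carbon of an isopropyl group: it carries H2, the methyl carbon C6, a second methyl group that bears no label, and the nitrogen N3. N3 in turn carries one hydrogen and a formyl group, making the reactant, `CC(C)NC=O`, a formamide with the isopropyl group on its nitrogen.

A carbon-hydrogen bond forms, a carbon-carbon bond breaks, a carbon-hydrogen bond breaks and a carbon-nitrogen single bond becomes a double bond: this pattern the step shares with the other members of its class, steps that start from one molecule, all from two public data sets, all recomputed at one level. In the steps of one class the same bonds change and the same ones share an atom; the members have at most 10 non-hydrogen atoms.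

Now put those changes on the named atoms. C6 is a methyl carbon with three hydrogens of its own, and H2 is the hydrogen on C2. C2-H2 breaks and C6-H2 forms, which gives C6 a fourth hydrogen. C6-C2 breaks as well, and C6 with its four hydrogens departs as methane, `[CH4:6]`. One reactant molecule gives two product molecules. At the saddle point C2, H2 and C6 are the three named atoms that form a ring, and N3 lies outside it. C2-N3 rises to a double bond. The other product, `C[C-:2]=[NH+:3]C=O`, is new in that bond: C2 now bears the remaining methyl group and a formal negative charge, and N3 bears a formal positive charge.

Measured from the minimum at the reactant end of the path, the two barriers share one level, B3LYP-D3(BJ)/def2-SVP, which also gave geometries and harmonic frequencies; the gas counts as ideal, 1 atm, 298.15 K; in this class one molecule passes through the saddle point. Three terms lead from the electronic barrier to the free energy of activation: zero-point energy, thermal enthalpy, and minus the temperature times the entropy, each as a change. This step's barrier is 84.6 kcal/mol in electronic energy and 79.0 kcal/mol in free energy: a correction of -5.6 kcal/mol. By itself the entropy term is -0.3 kcal/mol: on one molecule's way to the saddle point, translation and nearly all rotation stay as they were. Among 89 steps of this class the correction runs from -6.4 kcal/mol to -4.3 kcal/mol in four cases of five, with -5.5 kcal/mol as its median; the step told here lies inside that range. For a further step of the class: its electronic barrier less 5.5 kcal/mol, margin 1.2 kcal/mol: enough in at least four of five counted steps. Applied here the rule yields 79.1 kcal/mol, the calculation 79.0 kcal/mol; that leaves 0.1 kcal/mol, which is inside the margin.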